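The forecaster pictured a five-membered ring that would open at two ring bonds at once. As drawn, from left to right, this step is a loss of dinitrogen from a 2,5-disubstituted tetrazole to a nitrile imine. What can be read from the drawing alone? The ring of `COc1ccc(-[c:9]2[n:6][n:3][n:2](C)[n:1]2)cc1` runs through C9, N6, N3, N2 and N1, with a methyl group on N2 and a para-methoxyphenyl group on C9. C9-N6 and N2-N3 break, N6 and N3 leave as `N#N`, and C9, N1 and N2 stay behind in `C[N-][N+]#Cc1ccc(OC)cc1`.

What has to be known next is how far those two bonds stretch at the transition state. The forecaster expected both to stretch beyond their ring lengths. It reasoned that C9-N6 should stretch the further of the two, since C9 would lose a partner while its other nitrogen neighbour would gain triple-bond character. The forecaster expected N2-N3 to stretch less. The forecaster reasoned that a step costing energy should have a product-like transition state that would still keep partial ring bonding. The forecaster concluded that the transition state would be central. The forecaster reasoned that a ring going over to a high-energy nitrile imine and dinitrogen would need a barrier that strong heating alone would pass.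

How far do the two bonds go? The calculation starts from C9-N6 at 1.36 Å at the reactant end of the path and N2-N3 at 1.33 Å. The optimised structure has C9-N6 at 1.83 Å at the transition state. The forecast of 2.00 Å for C9-N6 is 0.17 Å longer than the calculated value. The same structure also has N2-N3 at 2.12 Å. The forecast of 1.85 Å for N2-N3 is 0.27 Å shorter than the calculated value. The forecast that C9-N6 would stretch the further of the two does not hold: N2-N3 stretches further.

How much bonding is left in those stretched bonds? By bond order is meant the Wiberg bond order in the IAO basis, by charge the IAO charge, at B3LYP-D3(BJ)/def2-SVP. The bond order of N2-N3 at the transition state, 0.36, is smaller than that of C9-N6, 0.51. What of the bonds inside the two departing fragments? The optimised structure carries C9-N1 with a bond order of 1.87 at the transition state and N3-N6 with a bond order of 2.50. How far has each breaking bond travelled on this scale? C9-N6 has made 62% of its change in bond order, and N2-N3 has made 73% of its change in bond order. On average the two breaking bonds stand at 68% of their change in bond order. Now the position of the transition state along the path. The blind forecast that the transition state would be central does not hold: the transition state is late. Along the path the bonds change in one stage.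

What is the motion across the saddle point? The calculation finds a single imaginary frequency of 412i cm-1. C9-N6 makes up 76% of the stretching of the two breaking bonds in the imaginary mode, and N2-N3 makes up 24% of the stretching of the two breaking bonds in the imaginary mode. Does charge shift on the nitrogen that keeps the methyl group? The calculation places 0.15 e on N2 at the reactant end of the path and -0.17 e on N2 at the transition state.

The price of all this still has to be named, and the terms need fixing: energies are given in electronic energy with zero-point energy at ωB97M-V/def2-TZVP//B3LYP-D3(BJ)/def2-SVP in the gas phase, unless something else is named, and a barrier is counted from the minimum at the reactant end of the path. What separates the two ends of the path? The calculation arrives at a reaction energy in electronic energy with zero-point energy between the minima at the two ends of the path at ωB97M-V/def2-TZVP//B3LYP-D3(BJ)/def2-SVP in the gas phase that comes to 21.5 kcal/mol. How high is the pass between them? On the geometries optimised at B3LYP-D3(BJ)/def2-SVP, the saddle point's and those of the minima on both sides, the barrier in electronic energy with zero-point energy above the minimum at the reactant end of the path in the gas phase comes to 40.2 kcal/mol at B3LYP-D3(BJ)/def2-SVP, 48.3 kcal/mol at M06-2X/6-31G(d), 47.4 kcal/mol at ωB97X-D/6-311+G(d,p), 47.9 kcal/mol at ωB97X-D/def2-TZVP and 47.6 kcal/mol at ωB97M-V/def2-TZVP. The blind forecast of 40.0 kcal/mol for the barrier in electronic energy with zero-point energy above the minimum at the reactant end of the path at ωB97M-V/def2-TZVP//B3LYP-D3(BJ)/def2-SVP in the gas phase lies 7.6 kcal/mol under the calculated value.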